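`C[C@H:7]1[CH:6]=[C:3](C=O)[CH2:2][C:1]1=[O:8]>>C/[CH:7]=[CH:6]/[C:3](C=O)=[CH2:2].[C-:1]#[O+:8]`

`C[C:3]1=[CH:6][C@H:7](C)[C:1](=[O:8])[CH2:2]1>>C[C:3](/[CH:6]=[CH:7]/C)=[CH2:2].[C-:1]#[O+:8]`

The two reactions shown share their class: either one, taken from left to right as drawn, is a cheletropic loss of carbon monoxide from a cyclic ketone to a diene.

The single change between the two structures is the group on C3: a formyl group in the formyl member, a methyl group in the methyl member. On the left-hand side of each reaction stands one molecule, a five-membered ring of C1, C2, C3, C6 and C7, with O8 on C1 as a ketone. On the right-hand side stand two molecules: an open-chain diene and carbon monoxide. In both reactions C7-C1 breaks and C2-C1 breaks. C7-C6 rises to a double bond, C3-C2 rises to a double bond, and C6-C3 drops to a single bond. C1 and O8 share a triple bond on the right-hand side. The changed group sits on C3 on both sides, directly on an atom whose bonds change; in the diene, C3 is an inner carbon, joined to C2 and C6.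

Neither the kind of energy nor the level changes: each number is an electronic reaction energy at B3LYP-D3(BJ)/def2-SVP; either member's reaction energy is a difference between the separate, relaxed molecules of the two sides: right-hand side less left-hand side; reactants and products keep their gas-phase structures, and the solvent model is applied to these in a single-point calculation; lower means further towards the negative; at 1.0 kcal/mol or less apart, two reaction energies are too close to call.

The reaction energies in the gas phase are 28.5 kcal/mol (the formyl member) and 28.1 kcal/mol (the methyl member): too close to call, the difference being 0.4 kcal/mol.

In a conductor-like polarizable continuum model of acetonitrile the formyl member shows a reaction energy of 31.5 kcal/mol, the methyl member one of 30.0 kcal/mol; the two differ by 1.5 kcal/mol, with the methyl member the lower.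

The methyl member's reaction energy less the formyl member's equals the energy of an exchange on paper, in which the methyl member's reaction runs forwards and the formyl member's backwards.

On going from the gas phase to the conductor-like model of acetonitrile the reaction energy of the formyl member shifts by +3.0 kcal/mol, the one of the methyl member by +1.9 kcal/mol; that takes the difference from -0.4 kcal/mol to -1.5 kcal/mol: a change of 1.1 kcal/mol.

Within the class (320 counted pairs from 264 reactions), this change of medium shifts a reaction energy by 2.3 kcal/mol and the difference within a pair by 0.4 kcal/mol, median sizes; in eight pairs out of ten the difference changes by at most 0.9 kcal/mol; for the 192 pairs that can be ranked in the gas phase, the ranking in the conductor-like model of acetonitrile is the same in 175, reversed in none and too close to call in 17; the pairs counted for the class include this pair.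

Given a further pair from this class, the difference in the conductor-like model of acetonitrile can be put equal to the one in the gas phase, a rule that is off by 0.9 kcal/mol or less eight times out of ten; in 175 of the 192 ranked pairs the lower member stays the same; for a single reaction energy the median shift is 2.3 kcal/mol: at least twice a difference's 0.4 kcal/mol; agreement between the two settings is counted; the accuracy of the continuum model is a separate matter.

The rule, applied to this pair, misses by 1.1 kcal/mol, outside the 0.9 kcal/mol allowed; in the gas phase no lower member can be named, while in the conductor-like model of acetonitrile the methyl member lies lower.

How often such an estimate holds was counted on some computed cases of the class; for further cases it may hold less often.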